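Which barrier and which transition state belong to the step `FC(F)(F)[C:5]([CH:8]=[CH2:4])=[CH2:9].C/[N:7]=[CH:6]/C1OCCO1>>C[N:7]1[CH2:9][C:5](C(F)(F)F)=[CH:8][CH2:4][C@H:6]1C1OCCO1`?

The forecaster could see the structures, the bonds that change, the level, the medium and the question; it could see no number of the calculation. As drawn, from left to right, this step is a hetero-Diels-Alder reaction of a diene with a heterodienophile. Partner A is `[CH2:4]=[CH:8][C:5](=[CH2:9])C(F)(F)F`, which bears C4, C5, C8 and C9, and partner B is `C/[N:7]=[CH:6]/C1OCCO1`, which bears C6 and N7. In partner A the trifluoromethyl group stands on C5, and C4 and C9 are the two methylene ends. In partner B a methyl group stands on N7 and a dioxolane ring on C6. C4-C6 forms and C9-N7 forms, so a ring closes through N7, C9, C5, C8, C4 and C6. C4-C8 and C5-C9 drop to single bonds, C8-C5 rises to a double bond and C6-N7 drops to a single bond. The path examined is exo.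

From these structures the forecaster reasoned toward the barrier. The forecaster judged partner B an unactivated partner, with nothing to protonate or coordinate it. It reasoned that the trifluoromethyl group would drain density from partner A, so that partner A could act as no strong donor. The forecaster concluded that two partners that each pull electrons would meet in a sluggish step. The forecaster expected C4-C6 to be the more advanced of the two new bonds, since carbon-carbon bond formation should drive the reorganization. It expected C9-N7 to trail, since the lone pair on N7 would have to reorient. Both bonds were expected to stand short of their final lengths, and the transition state should then sit centrally between reactants and product.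

Now the calculation, beginning with the energy. Unless the sentence names something else, read every energy as electronic energy at ωB97M-V/def2-TZVP on geometries from B3LYP-D3(BJ)/def2-SVP in the gas phase and every barrier as measured from the separated molecules. For the climb to the saddle point, the calculation yields a barrier that comes to 17.0 kcal/mol above the separated molecules, in electronic energy at ωB97M-V/def2-TZVP//B3LYP-D3(BJ)/def2-SVP in the gas phase. The blind forecast of 27.0 kcal/mol for the barrier in electronic energy above the separated molecules at ωB97M-V/def2-TZVP//B3LYP-D3(BJ)/def2-SVP in the gas phase came out 10.0 kcal/mol too high. The whole step comes out with a reaction energy that comes to -39.1 kcal/mol between the separate, relaxed molecules of the two sides, in electronic energy at ωB97M-V/def2-TZVP//B3LYP-D3(BJ)/def2-SVP in the gas phase.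

The saddle point itself carries a single imaginary frequency of 484i cm-1. Along the path the bonds change in one stage. The bond between the diene end and the imine carbon appears with C4-C6 measuring 2.41 Å at the transition state, and the path ends with C4-C6 measuring 1.55 Å at the product end of the path. The blind forecast of 2.15 Å for C4-C6 at the transition state came out 0.26 Å too short. Turning to the bond at nitrogen, the optimised structure has C9-N7 measuring 1.96 Å, and the path ends with C9-N7 measuring 1.46 Å at the product end of the path. The blind forecast of 2.35 Å for C9-N7 at the transition state came out 0.39 Å too long. The motion across the saddle point divides as follows in the calculation. C4-C6 makes up 26% of the stretching of the two forming bonds in the imaginary mode, and C9-N7 makes up 74% of the stretching of the two forming bonds in the imaginary mode.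

What do the frontier orbitals of the separate partners look like? Partner A offers the HOMO of partner A at -7.2 eV at B3LYP-D3(BJ)/def2-SVP and the LUMO of partner A at -1.6 eV at B3LYP-D3(BJ)/def2-SVP. Partner B offers the HOMO of partner B at -6.7 eV at B3LYP-D3(BJ)/def2-SVP and the LUMO of partner B at -0.5 eV at B3LYP-D3(BJ)/def2-SVP. The gap from the HOMO of partner A to the LUMO of partner B at B3LYP-D3(BJ)/def2-SVP, 6.7 eV, is larger than the gap from the HOMO of partner B to the LUMO of partner A at B3LYP-D3(BJ)/def2-SVP, 5.2 eV.

How much electron density has shifted, and how far have the bonds come? Charges are IAO charges and bond orders are Wiberg bond orders in the IAO basis, at B3LYP-D3(BJ)/def2-SVP. Between the partners, partner B has given up 0.05 e of charge at the transition state, and partner A has taken up 0.05 e of charge at the transition state. At one end of the new ring, C9 carries -0.24 e on C9 at the reactant end of the path and -0.17 e on C9 at the transition state. Its partner atom N7 carries -0.26 e on N7 at the reactant end of the path and -0.22 e on N7 at the transition state. Within the diene frame, the optimised structure has a C8-C5 bond order of 1.31, a C4-C8 bond order of 1.58 and a C5-C9 bond order of 1.37. The imine bond stands at a C6-N7 bond order of 1.56. The new bonds show a C4-C6 bond order of 0.27 and a C9-N7 bond order of 0.47. C4-C6 has covered 27% of the way to its product bond order, and C9-N7 has covered 47% of the way to its product bond order. The blind forecast that C4-C6 would be the more advanced of the two new bonds does not hold: C9-N7 leads. The two forming bonds have made 37% of their change in bond order on average. Concerning the position of the saddle point on the path, the blind forecast that the transition state would be central does not hold: the saddle point is early.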